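`CO/[CH:9]=[CH:3]\[O:5][CH2:4][C:8]#[CH:1]>>CO[C@H:9]([CH:1]=[C:8]=[CH2:4])[CH:3]=[O:5]`

`c1ccc(/[CH:9]=[CH:3]\[O:5][CH2:4][C:8]#[CH:1])cc1>>c1ccc([C@@H:9]([CH:1]=[C:8]=[CH2:4])[CH:3]=[O:5])cc1`

Read from left to right, both reactions drawn here are of one class: each is a propargyl Claisen-type [3,3]-sigmatropic rearrangement to an allene.

The core stays the same in both reactions. Each starting material is an ether. On one side, O5 carries a propargyl arm: the methylene carbon C4 is joined to the alkyne carbon C8, and C8 is triple-bonded to the terminal carbon C1. On the other side of O5 stands a vinyl unit, with C3 double-bonded to C9. In the methoxy member and the phenyl member alike, the new bond C9-C1 forms and O5-C4 breaks in the same step, and the reacting atoms C9, C3, O5, C4, C8 and C1 form a ring of six atoms at the transition state. Around that ring, C3-O5 rises to a double bond, C4-C8 rises to a double bond, C9-C3 drops to a single bond, and the C8-C1 triple bond is left as a double bond. The one group that is changed stands on C9: the methoxy member has a methoxy group there, bound through its oxygen, and the phenyl member has a phenyl ring. C9 is an atom that gains a bond, so the changed group sits directly on one end of the new carbon-carbon bond. Each product is an aldehyde, with C3 and O5 as its carbonyl. C9, still bearing its group, links that aldehyde carbon to the allene C1, C8, C4, which ends in a methylene at C4.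

Either member's barrier starts from the reactant at its lowest located minimum; the energies in both media rest on the geometries optimised in the gas phase; the numbers compared are electronic energies at B3LYP-D3(BJ)/def2-SVP; two barriers that lie 1.0 kcal/mol or less apart count as too close to call.

The barriers in the gas phase are 25.2 kcal/mol for the methoxy member and 27.5 kcal/mol for the phenyl member; between the two lies a gap of 2.3 kcal/mol, the methoxy member being the lower.

In a conductor-like polarizable continuum model of toluene the barrier is 25.3 kcal/mol for the methoxy member and 27.8 kcal/mol for the phenyl member: the two lie 2.5 kcal/mol apart, and the methoxy member has the lower barrier.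

The barriers move by +0.1 kcal/mol for the methoxy member and by +0.3 kcal/mol for the phenyl member between the gas phase and the conductor-like model of toluene; the gap, the phenyl member's barrier less the methoxy member's, goes from +2.3 kcal/mol to +2.5 kcal/mol: a move of 0.2 kcal/mol.

For the 79 pairs counted in this class, which 54 reactions make up, the sizes of the moves have these medians: 0.3 kcal/mol for a barrier, 0.2 kcal/mol for a gap; for eight of ten gaps the move is 0.3 kcal/mol or less; 64 of the pairs have a gap that is called in the gas phase: in the conductor-like model of toluene the order is kept in 64 of these, turned round in none and too close to call in none; this pair is among those counted.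

With a further pair of the class in view, the gap in the conductor-like model of toluene is usually found within 0.3 kcal/mol of the gap in the gas phase; a single barrier moves further, though by less than twice as much: 0.3 kcal/mol in the median against 0.2 kcal/mol; these numbers leave aside how near the continuum model comes to the truth.

This pair's own move of the gap, 0.2 kcal/mol, lies within the 0.3 kcal/mol of eight in ten; the methoxy member has the lower barrier in the gas phase and in the conductor-like model of toluene alike: the order holds.

How often such an estimate holds was counted on some computed cases of the class; for further cases it may hold less often.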